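Look at the board and start with the two partners as drawn. The diene `C/[CH:7]=[CH:8]/[CH:6]=[CH2:1]` carries a methyl group on C7, and its other end, C1, is a bare methylene. The aldehyde `CN(C)C(=O)C[CH:4]=[O:3]` has a hydrogen and a methylene chain on C4, and O3 carries nothing else.

What has been changed? Only the group on that methylene. The dimethylcarbamoyl member has the dimethylamide group there, while the 4-fluorophenyl member, `Fc1ccc(C[CH:4]=[O:3])cc1`, has an aryl ring. Neither group stands on a reacting atom, and one methylene lies between it and C4.

Which bonds must form? You can read that from the drawn reaction, `C/[CH:7]=[CH:8]/[CH:6]=[CH2:1].CN(C)C(=O)C[CH:4]=[O:3]>>CN(C)C(=O)C[C@@H:4]1[C@H:7](C)[CH:8]=[CH:6][CH2:1][O:3]1`. C7-C4 forms and C1-O3 forms. C4-O3, C7-C8 and C1-C6 each drop to a single bond, and C8-C6 rises to a double bond. The product `C[C@@H]1C=CCO[C@@H]1CC(=O)N(C)C` is a six-membered ring holding one oxygen.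

What would you guess from the structures alone? The forecaster reasoned that the barrier would hang mainly on how electrophilic C4 is. It expected the aryl ring with its para fluorine to do little to activate C4. It thought the amide carbonyl would pull density from C4 and would make that aldehyde a better dienophile. The forecaster expected the dimethylcarbamoyl member to have the lower barrier, and it guessed a figure for the gap.

Unless the sentence names something else, read every energy as electronic energy at ωB97M-V/def2-TZVP on geometries from B3LYP-D3(BJ)/def2-SVP in the gas phase and every barrier as measured from the separated molecules. On the direction, the blind forecast that the dimethylcarbamoyl member would have the lower barrier holds: the barrier in electronic energy above the separated molecules at ωB97M-V/def2-TZVP//B3LYP-D3(BJ)/def2-SVP in the gas phase for the 4-fluorophenyl member, 24.7 kcal/mol, is higher than that for the dimethylcarbamoyl member, 23.5 kcal/mol. The blind forecast of 1.5 kcal/mol for the gap by which the dimethylcarbamoyl member would lie below the other, both barriers taken in electronic energy above the separated molecules at ωB97M-V/def2-TZVP//B3LYP-D3(BJ)/def2-SVP in the gas phase, came out 0.3 kcal/mol too large, which counts as a hit.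

What, then, does the change do to the barrier? The barrier in electronic energy above the separated molecules at ωB97M-V/def2-TZVP//B3LYP-D3(BJ)/def2-SVP in the gas phase of the 4-fluorophenyl member lies 1.2 kcal/mol above that of the dimethylcarbamoyl member.

Now take the saddle points, with their ring of six reacting atoms, endo in each member. The chain with the changed group hangs on C4. The bond to ask about next is C7-C4, and then C1-O3. The bond orders are of Wiberg's kind, in the IAO basis, at B3LYP-D3(BJ)/def2-SVP. The two members are about the same in the C7-C4 distance, the C1-O3 distance, the mean share of their change in bond order that the two forming bonds have made and the synchronicity, all at the transition state.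

And where on the path do the saddle points stand? The transition state is central in both members.

Where does the step end? The reaction energy in electronic energy between the separate, relaxed molecules of the two sides at ωB97M-V/def2-TZVP//B3LYP-D3(BJ)/def2-SVP in the gas phase for the dimethylcarbamoyl member, -26.8 kcal/mol, and that for the 4-fluorophenyl member, -26.6 kcal/mol, are about the same.

And at the level of the geometries? The barrier in electronic energy above the separated molecules at B3LYP-D3(BJ)/def2-SVP in the gas phase for the dimethylcarbamoyl member, 16.1 kcal/mol, is lower than that for the 4-fluorophenyl member, 18.0 kcal/mol.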